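`C/[N:7]=[C:6](\CC#N)[O:8][c:2]1ccccc1`

Around the reacting atoms the drawing carries a phenyl ring, attached through C2 to O8, a methyl group on N7 and a cyanomethyl group on C6: `C/[N:7]=[C:6](\CC#N)[O:8][c:2]1ccccc1>>C[N:7]([C:6](CC#N)=[O:8])[c:2]1ccccc1`. As drawn, from left to right, this step is a Chapman rearrangement. The reactant is an imidate, in which C6 is double-bonded to N7 and single-bonded to O8. N7 has two neighbours in this molecule, C6 and the methyl carbon, and O8 links C6 to the ring carbon C2. O8 and N7 are both bonded to C6, so the path from C2 to N7 in the reactant runs through O8 and C6. The product is an amide, in which N7 has three neighbours: the methyl carbon, C6 and C2. O8 is a carbonyl oxygen with C6 as its one neighbour. Between these two molecules, C2-N7 forms and C2-O8 breaks, as C2 passes from O8 to N7. O8-C6 rises to a double bond, and C6-N7 drops to a single bond. The barriers told here are electronic energies, all at B3LYP-D3(BJ)/def2-SVP; every structure stays as optimised in the gas phase; a solvent model changes the energy alone; as its zero a barrier has the reactant at its lowest located minimum. For this step a barrier of 42.5 kcal/mol in the gas phase stands beside one of 41.9 kcal/mol in a conductor-like polarizable continuum model of toluene: the change of medium shifts the barrier by -0.6 kcal/mol. Looking at all 151 counted steps of this class, the shift of the barrier has -1.1 kcal/mol as its median and -1.9 kcal/mol to -0.6 kcal/mol as the span of eight in ten; this step belongs to those counted and lies at the upper edge of that span. Where a further step of this class comes in, to get the barrier in the conductor-like model of toluene, take 1.1 kcal/mol off the one in the gas phase; the margin on that is 0.8 kcal/mol (so far does the span reach from its median); that margin is on the change of medium alone; at 0.8 kcal/mol the margin is over half of the median's 1.1 kcal/mol: the rule says which way the barrier shifts rather than how far. Taking this step as the case, 42.5 kcal/mol less 1.1 kcal/mol is 41.4 kcal/mol; the calculation in the conductor-like model of toluene gives 41.9 kcal/mol, so that 0.5 kcal/mol lies between the two, inside the margin; the barrier in the gas phase, left as it is, lies 0.6 kcal/mol from the value computed in the conductor-like model of toluene.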